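A: Here is our step, a ketone meeting a ruthenium complex: `CCCCCC/C=C/C[C:4](CCl)=[O:5].[RuH2:1]<-1<-2(<-[C-]#[O+])<-[P](c3ccccc3)(c3ccccc3)CC[NH:3]2CC[P]1(c1ccccc1)c1ccccc1>>CCCCCC/C=C/C[C@H:4](CCl)[O-:5].[RuH+:1]<-1<-2(<-[C-]#[O+])<-[NH:3](CC[P]2(c2ccccc2)c2ccccc2)CC[P]1(c1ccccc1)c1ccccc1`. In the drawing C4-H1 forms while Ru1-H1 breaks. The source of the coordinates and energies is the neural network potential OrbMol v2.
B: How do I read the metal side of the drawing?
A: An arrow in the drawing is a bond whose two electrons come from the ligand. In the starting complex Ru1 carries carbon monoxide and an amine pincer with two diphenylphosphino arms. Ru1 also holds H1 and another hydrogen, and N3 bears H3.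
B: And the ketone?
A: C4 is double-bonded to O5 and carries a chloromethyl group and a chain holding a carbon-carbon double bond. That chain stays untouched in the final drawing, and C4 there holds O5, the former H1, the chloromethyl group and the chain, with one configuration fixed.
B: Name the event for me.
A: In kind, the step is a hydride transfer from ruthenium to a carbonyl carbon, which gives an ion pair.
B: The drawing separates the partners with a dot. Do they stay apart at the start?
A: The two molecules form one complex at the start.
B: Can we compare lengths across all three points?
A: No bond lengths are given for the start and the end, as too few were checked.
B: Then what does the top of the barrier look like?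
A: C4-H1 stands at 1.59 Å at the top of the barrier, and Ru1-H1 is 1.76 Å at the top of the barrier. The angle Ru1-H1-C4 is 141° at the top of the barrier. At the top of the barrier O5-C4 is 1.24 Å, and at the top of the barrier Ru1-N3 measures 2.19 Å.
B: What about H3 there?
A: At the top of the barrier N3-H3 is 1.03 Å, and O5···H3 is 2.02 Å at the top of the barrier. The angle N3-H3-O5 is 146° at the top of the barrier.
B: And in the final form, where do H1 and H3 sit?
A: The drawing omits it, but at the end H1 is still held by Ru1 as well. H3 stays on N3, and at the end it holds O5 in an ion pair, and its own move was not followed.
B: Which energies do we have?
A: OrbMol v2 imitates ωB97M-V/def2-TZVPD, and a small network trained at that level on like steps corrected its electronic energies.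
B: How tall is the climb?
A: Gas-phase electronic energy is meant, counted from the starting minimum. The hydride crosses a 9.3 kcal/mol barrier. The start is one located arrangement of the partners, in one conformer, which need not be the lowest. Counted from the start, the final form is 7.0 kcal/mol higher.
B: What should I keep in mind when reading those figures?
A: The electronic energies include no zero-point energy, and a hydrogen moves in this step. In one direction, forward or back, the barrier is near the method's error.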